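The reaction `C[C:6]#[N+:7][O-:4].CC[C:1]#[C:2]C>>CC[c:1]1[c:6](C)[n:7][o:4][c:2]1C` joins two molecules that carry alkyl groups at their reacting carbons. The nitrile oxide `C[C:6]#[N+:7][O-:4]` has a methyl group on C6, a formal positive charge on N7 and a formal negative charge on O4. The alkyne `C[C:2]#[C:1]CC` has an ethyl group on C1 and a methyl group on C2, and neither alkyne carbon bears a hydrogen. As drawn, from left to right, this step is a 1,3-dipolar cycloaddition of a nitrile oxide to an alkyne. The product `CC[c:1]1[c:6](C)[n:7][o:4][c:2]1C` is an isoxazole, a five-membered ring that holds one oxygen, one nitrogen and three carbons. Two bonds are new on this side: C6-C1 and O4-C2. No pair of bonded atoms is parted: C6-N7 and C1-C2, triple as drawn on the left, stand as ring bonds on the right. The formal charges on N7 and O4 are absent from the product. In the ring, C1 and its ethyl group lie between the methyl-bearing carbons C6 and C2. Each reaction energy is taken between the separate, relaxed molecules of the two sides; both levels are run on one set of geometries, from B3LYP-D3(BJ)/def2-SVP; the comparison is of electronic energies in the gas phase. This step's reaction energy is -77.3 kcal/mol at M06-2X/def2-TZVP and -82.9 kcal/mol at ωB97M-V/def2-TZVP; the shift is -5.6 kcal/mol. Within the class, over 231 counted steps, shifts run from -5.4 kcal/mol to -3.9 kcal/mol in eight cases of ten, with a median of -4.8 kcal/mol; among those counted, this step lies under that span. As to a further step of the class, its reaction energy at M06-2X/def2-TZVP less 4.8 kcal/mol stands for the one at ωB97M-V/def2-TZVP; 0.9 kcal/mol is the margin, that span's farthest reach from its median; such a margin covers the move from one level to the other and says nothing of the error left at the second. Worked on this step, -77.3 kcal/mol less 4.8 kcal/mol makes -82.1 kcal/mol, where ωB97M-V/def2-TZVP gives -82.9 kcal/mol; the difference, 0.8 kcal/mol, is inside the margin; a step beyond the span's end nearer the median can still lie inside the margin, which is the span's longer side.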